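In `CC(C)O[C:8]1=[CH:7][CH2:4][S:5][CH:6]=[CH:2]1>>CC(C)O/[C:8]([CH:7]=[CH2:4])=[CH:2]/[CH:6]=[S:5]`, the one bond to break is S5-C4, and three double bonds have to be made, at S5-C6, C4-C7 and C8-C2. The step drawn here, read from left to right, is a six-electron ring opening of a 2H-thiopyran, in which the bond from sulfur to the saturated ring carbon breaks, to an open-chain thiocarbonyl compound with a cis middle double bond. The reactant is a six-membered ring of C8, C7, C4, S5, C6 and C2, with sulfur as its one ring heteroatom. Its two double bonds are C7-C8 and C2-C6, and a single bond joins C8 to C2. C8 carries the isopropoxy group through its oxygen, while C7, C2 and C6 each carry one hydrogen. C4 is the methylene carbon between C7 and S5, and S5 is bonded to C4 and C6. On opening, C7-C8 drops to a single bond, and C2-C6 drops to a single bond. In the open chain, C4 is a terminal methylene carbon on C7, S5 is a terminal sulfur bonded to C6 alone, and C8, with its isopropoxy group, stands between C7 and C2. Both barriers are electronic energies in the gas phase, counted from the reactant at its lowest located minimum, on geometries from B3LYP-D3(BJ)/def2-SVP. 19.4 kcal/mol at B3LYP-D3(BJ)/def2-SVP, 19.9 kcal/mol at B3LYP-D3(BJ)/def2-TZVP: this step's barrier moves by +0.5 kcal/mol between the two. The median move among 290 steps of its class computed alike is +0.3 kcal/mol; between +0.1 kcal/mol and +0.7 kcal/mol fall eight of ten moves: this step lies inside that span. The class's median move, +0.3 kcal/mol, is slight, and the allowance is what counts; the class's median added to the barrier at B3LYP-D3(BJ)/def2-SVP estimates the barrier at B3LYP-D3(BJ)/def2-TZVP for a next step computed alike, 0.4 kcal/mol being the allowance: the sum lay that near in eight of ten or more of the steps counted. Before anything is added, this step's two barriers stand 0.5 kcal/mol apart; the sum comes to 19.7 kcal/mol with the median, 0.2 kcal/mol away: within the allowance. This step is one of the 290 steps counted. B3LYP-D3(BJ)/def2-TZVP puts this step's barrier too low: on the same geometries ωB97M-V/def2-TZVP gives 27.5 kcal/mol.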